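The question is which number deserves the name "the barrier" of the step below, given that one saddle point can be quoted in several ways. The step as drawn is `O=[C:5]1[CH2:7][C:1](c2ccccc2F)=[C:9](C(F)(F)F)[CH2:3][O:4]1>>O=[C:5]=[O:4].Fc1ccccc1[C:1](=[CH2:7])[C:9](C(F)(F)F)=[CH2:3]`. The reactant is a six-membered ring holding one oxygen atom. C5 carries the carbonyl oxygen and is bonded to the ring oxygen O4 and to the methylene carbon C7. C7 is joined to C1, which bears the ortho-fluorinated phenyl group. C1 is double-bonded to C9, which bears the trifluoromethyl group, and C9 is joined to the methylene carbon C3, which is bonded to O4.

As drawn, from left to right, this step is a retro-hetero-Diels-Alder loss of carbon dioxide from a 3,6-dihydro-2-pyranone to a diene. Two bonds break, C7-C5 and C3-O4. C7-C1 rises to a double bond, C9-C3 rises to a double bond, O4-C5 rises to a double bond, and C1-C9 drops to a single bond. The right side therefore holds carbon dioxide and a diene with C7 and C3 as its two methylene ends.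

How high is the climb to the saddle point? From which point is it counted? What becomes of the number at other levels on the same geometries, and in a continuum solvent? Where does the step end?

Unless something else is named, an energy here is an electronic energy at ωB97M-V/def2-TZVP on geometries from B3LYP-D3(BJ)/def2-SVP in the gas phase, and a barrier is counted from the reactant at its lowest located minimum. The calculation gives the step a 45.8 kcal/mol barrier in electronic energy above the reactant at its lowest located minimum at ωB97M-V/def2-TZVP//B3LYP-D3(BJ)/def2-SVP in the gas phase. The computed path offers a second starting point, and from it the step shows a 45.8 kcal/mol barrier in electronic energy above the minimum at the reactant end of the path at ωB97M-V/def2-TZVP//B3LYP-D3(BJ)/def2-SVP in the gas phase.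

Now the level of theory, with the structures held fixed. The barrier in electronic energy above the reactant at its lowest located minimum in the gas phase, always with the saddle point and the minima on both sides as optimised at B3LYP-D3(BJ)/def2-SVP, comes to 40.3 kcal/mol at B3LYP-D3(BJ)/def2-SVP, 40.7 kcal/mol at B3LYP/6-31G(d), 46.6 kcal/mol at M06-2X/6-311+G(d,p), 45.4 kcal/mol at ωB97X-D/def2-TZVP and 45.8 kcal/mol at ωB97M-V/def2-TZVP. Each of these can be set against the level that produced the geometries. Going from B3LYP-D3(BJ)/def2-SVP to B3LYP/6-31G(d)//B3LYP-D3(BJ)/def2-SVP, in electronic energy in the gas phase, moves the barrier, counted from the reactant at its lowest located minimum, by 0.5 kcal/mol, which counts as about the same. Next, going from B3LYP-D3(BJ)/def2-SVP to M06-2X/6-311+G(d,p)//B3LYP-D3(BJ)/def2-SVP, in electronic energy in the gas phase, raises the barrier, counted from the reactant at its lowest located minimum, by 6.3 kcal/mol. Then, going from B3LYP-D3(BJ)/def2-SVP to ωB97X-D/def2-TZVP//B3LYP-D3(BJ)/def2-SVP, in electronic energy in the gas phase, raises the barrier, counted from the reactant at its lowest located minimum, by 5.2 kcal/mol.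

Last come two solvents, each in two continuum models. Going from the gas phase to a conductor-like polarizable continuum model of acetonitrile at B3LYP-D3(BJ)/def2-SVP, in electronic energy, lowers the barrier, counted from the reactant at its lowest located minimum, by 1.3 kcal/mol, and going from the gas phase to the SMD (solvation model based on density) continuum model of acetonitrile at B3LYP-D3(BJ)/def2-SVP, in electronic energy, moves the barrier, counted from the reactant at its lowest located minimum, by 0.6 kcal/mol, which counts as about the same. For the second solvent, going from the gas phase to a conductor-like polarizable continuum model of toluene at B3LYP-D3(BJ)/def2-SVP, in electronic energy, moves the barrier, counted from the reactant at its lowest located minimum, by 0.6 kcal/mol, which counts as about the same, and going from the gas phase to the SMD (solvation model based on density) continuum model of toluene at B3LYP-D3(BJ)/def2-SVP, in electronic energy, moves the barrier, counted from the reactant at its lowest located minimum, by 0.1 kcal/mol, which counts as about the same.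

What remains is where the step leads. The step ends at a reaction energy of -1.3 kcal/mol in electronic energy between the minima at the two ends of the path at ωB97M-V/def2-TZVP//B3LYP-D3(BJ)/def2-SVP in the gas phase. Beside it stands a reaction energy of -1.5 kcal/mol in electronic energy between the minima at the two ends of the path at B3LYP-D3(BJ)/def2-SVP in the gas phase.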